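Take the drawn step, `c1([c:9]c(N(C(=O)c2cc(C)on2)C[CH:4]=[CH2:3])c(cc1)O)Cl>>[CH2:3]1[c:9]2c(ccc(c2N(C(c2noc(c2)C)=O)C[CH:4]1)O)Cl`, and look at what sits around the reacting atoms. C9 is a ring carbon with an unpaired electron and no hydrogen. One of its ring neighbours carries the chlorine and the other carries the amide nitrogen. That same nitrogen holds the allyl group, whose inner carbon C4 bears one hydrogen and whose terminal carbon C3 bears two. The nitrogen also holds a carbonyl group joined to a five-membered ring with a methyl group, and a hydroxyl group sits on the aryl ring next to the nitrogen-bearing carbon. One bond has to form, C3-C9, and C3-C4 becomes single, which leaves the unpaired electron on C4 in the product.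

The reaction is a six-membered ring closure by an aryl radical on an allyl group.

What does the double bond look like in the reactant? The computation yields C3-C4 measuring 1.33 Å at the start of the path. How close are C3 and C9 in the transition structure, and what has happened to C3-C4 there? The computed structure has C3-C9 measuring 2.32 Å in the transition state, next to a C3-C4 distance of 1.35 Å at the transition state. The new ring carries C3-C9 measuring 1.51 Å at the path's product end, next to a C3-C4 distance of 1.49 Å at the path's product end.

Now for the energies: barriers count from the minimum on the reactant side, as gas-phase free energy (298 K, 1 atm, Grimme's treatment of low modes). Both geometries and energies were obtained with OrbMol v2 (a neural network potential). How high is the climb to close this ring? The step faces a barrier of 4.4 kcal/mol. And where does it finish? The calculation arrives at a reaction energy that comes to -39.4 kcal/mol from one end of the path to the other. One initial conformer lies behind the barrier. The potential stands in for ωB97M-V with def2-TZVPD.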